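The diene `Br/[CH:6]=[CH:1]/[CH:8]=[CH2:5]` carries a bromine on its terminal carbon C6, and its other terminus, C5, is a methylene end. C1 and C8 stand between these two ends. The dienophile `CC/[CH:2]=[CH:7]/C=O` has an aldehyde group on C7 and an ethyl group on C2, and these two groups stand trans across the double bond.

Which bonds can these partners make? Two bonds form in every path. In the ortho paths C5-C2 and C6-C7 form, and in the meta paths C5-C7 and C6-C2 form. Whichever pairing is taken, C8-C1 rises to a double bond, C5-C8 drops to a single bond, C1-C6 drops to a single bond and C2-C7 drops to a single bond. Each pairing can go endo or exo, and that makes four paths. The endo ortho path ends in `CC[C@@H]1CC=C[C@@H](Br)[C@H]1C=O`, the exo meta path in `CC[C@H]1[C@@H](Br)C=CC[C@@H]1C=O`, the endo meta path in `CC[C@H]1[C@H](C=O)CC=C[C@@H]1Br` and the exo ortho path in `CC[C@@H]1CC=C[C@H](Br)[C@H]1C=O`. In all four transition states the aldehyde carbonyl group is s-cis to the reacting C2-C7 double bond, and the reacting atoms form a ring of six atoms in each.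

What might one foresee from the drawings? The forecaster reasoned that the aldehyde would make the dienophile the electron-poor partner. The forecaster reasoned that the bromine would polarise the diene and that C5 would become the more nucleophilic end. The forecaster reasoned that C5 should bond to the carbon beta to the aldehyde and that this pairing would put C6 on C7. The forecaster expected that both ortho paths would lie below both meta paths. The forecaster reasoned that an endo aldehyde would overlap with the developing diene pi system and that it would send the ethyl group outward. The forecaster expected that endo would beat exo within each regiochemical pair. The forecaster judged that this endo preference would matter less than the regiochemical one.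

The level is ωB97M-V/def2-TZVP//B3LYP-D3(BJ)/def2-SVP in the gas phase and the energies are given in electronic energy, unless something else is named; a barrier is counted from the separated molecules. On the four barriers, the blind forecast that the barriers would rise in the order the endo ortho path, the exo ortho path, the endo meta path and the exo meta path stays open: the calculation does not settle it: in rising order of the barrier in electronic energy above the separated molecules at ωB97M-V/def2-TZVP//B3LYP-D3(BJ)/def2-SVP in the gas phase: the endo ortho path, 18.3 kcal/mol, and the exo meta path, 18.7 kcal/mol, and the exo ortho path, 18.7 kcal/mol, and the endo meta path, 19.2 kcal/mol, about the same.

How close are the endo ortho and exo meta paths? The barrier in electronic energy above the separated molecules at ωB97M-V/def2-TZVP//B3LYP-D3(BJ)/def2-SVP in the gas phase of the exo meta path and that of the endo ortho path lie 0.4 kcal/mol apart, which counts as about the same. The endo ortho path and the exo meta path lie too close to name a winner.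

And the other two paths? The barrier in electronic energy above the separated molecules at ωB97M-V/def2-TZVP//B3LYP-D3(BJ)/def2-SVP in the gas phase of the endo ortho path and that of the exo ortho path lie 0.4 kcal/mol apart, which counts as about the same. The barrier in electronic energy above the separated molecules at ωB97M-V/def2-TZVP//B3LYP-D3(BJ)/def2-SVP in the gas phase of the endo ortho path and that of the endo meta path lie 0.9 kcal/mol apart, which counts as about the same. The series as a whole spans a range of 0.9 kcal/mol between the lowest and the highest value of the barrier in electronic energy above the separated molecules at ωB97M-V/def2-TZVP//B3LYP-D3(BJ)/def2-SVP in the gas phase in the series.

What do the transition states look like? Charges are IAO charges and bond orders are Wiberg bond orders in the IAO basis, at B3LYP-D3(BJ)/def2-SVP. The transition state is early in all four paths.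

How far have the forming bonds come? The two forming bonds have made 35% of their change in bond order on average at the transition state of the endo ortho path, and the two forming bonds have made 36% of their change in bond order on average at the transition state of the exo meta path. The two forming bonds have made 36% of their change in bond order on average at the transition state of the endo meta path, and the two forming bonds have made 36% of their change in bond order on average at the transition state of the exo ortho path.

How evenly do the two bonds form? In rising order of the synchronicity at the transition state: the endo ortho path, 0.61; the exo ortho path, 0.69; the endo meta path, 0.82, and the exo meta path, 0.82, about the same. On the ortho paths, at the transition state of the endo ortho path, C5-C2 is further along than C6-C7, and at the transition state of the exo ortho path, C5-C2 is further along than C6-C7.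

What charges do the two dienophile carbons carry? The optimised structures show C2 with a charge of -0.08 e at the transition state of the endo ortho path beside C7 with a charge of -0.20 e. They also show C2 with a charge of -0.07 e at the transition state of the exo meta path beside C7 with a charge of -0.20 e. Next come C2 with a charge of -0.09 e at the transition state of the endo meta path beside C7 with a charge of -0.19 e, and then C2 with a charge of -0.07 e at the transition state of the exo ortho path beside C7 with a charge of -0.21 e.

What does each path release on reaching its product? The calculation arrives at a reaction energy on the endo ortho path of -43.1 kcal/mol in electronic energy between the separate, relaxed molecules of the two sides at ωB97M-V/def2-TZVP//B3LYP-D3(BJ)/def2-SVP in the gas phase. Next comes a reaction energy on the exo meta path of -44.5 kcal/mol in electronic energy between the separate, relaxed molecules of the two sides at ωB97M-V/def2-TZVP//B3LYP-D3(BJ)/def2-SVP in the gas phase. Then comes a reaction energy on the endo meta path of -43.9 kcal/mol in electronic energy between the separate, relaxed molecules of the two sides at ωB97M-V/def2-TZVP//B3LYP-D3(BJ)/def2-SVP in the gas phase. The fourth figure is a reaction energy on the exo ortho path of -43.3 kcal/mol in electronic energy between the separate, relaxed molecules of the two sides at ωB97M-V/def2-TZVP//B3LYP-D3(BJ)/def2-SVP in the gas phase.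

A second set of barriers comes from the method that supplied the geometries. Here the calculation has a barrier of 11.4 kcal/mol in electronic energy above the separated molecules at B3LYP-D3(BJ)/def2-SVP in the gas phase on the endo ortho path. Next stands a barrier of 12.1 kcal/mol in electronic energy above the separated molecules at B3LYP-D3(BJ)/def2-SVP in the gas phase on the exo meta path. Then comes a barrier of 12.6 kcal/mol in electronic energy above the separated molecules at B3LYP-D3(BJ)/def2-SVP in the gas phase on the endo meta path. The fourth value is a barrier of 11.6 kcal/mol in electronic energy above the separated molecules at B3LYP-D3(BJ)/def2-SVP in the gas phase on the exo ortho path.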